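Start with what you can read off the drawing, `O=[C:6]=[CH:2]Cl.CC(C)OC[CH:1]=[O:5]>>CC(C)OC[C@@H:1]1[C@@H:2](Cl)[C:6](=O)[O:5]1`. What sits on the reacting atoms? In the left-hand molecule, `O=[C:6]=[CH:2]Cl`, C2 bears a chlorine atom and a hydrogen and is joined by a double bond to C6, and C6 carries a double bond to an oxygen atom that has no label. In the right-hand molecule, `CC(C)OC[CH:1]=[O:5]`, C1 bears a hydrogen and a methylene group, and that methylene group carries an isopropoxy group through its ether oxygen. O5 is the aldehyde oxygen, double-bonded to C1 and bearing nothing else. As drawn, from left to right, this step is a [2+2] cycloaddition of a ketene with a carbonyl compound to a beta-lactone.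

So which bonds change? Two bonds form, and each joins one molecule to the other. C1-C2 forms: the aldehyde carbon gains the chlorine-bearing carbon of the ketene as a new neighbour. C6-O5 forms: the central carbon of the ketene gains the aldehyde oxygen. Two double bonds of the reactants change as well: C2-C6 drops to a single bond, and C1-O5 drops to a single bond. And the unlabelled oxygen on C6? Its double bond stands on both sides of the arrow. What is new in the product, `CC(C)OC[C@H:1]1[O:5][C:6](=O)[C@@H:2]1Cl`? A four-membered ring of three carbons and one oxygen. C1 now bears its hydrogen, the side chain, O5 and C2; C2 bears chlorine, hydrogen, C1 and C6; C6 bears the unlabelled oxygen, C2 and O5. C1 and C2 are drawn as stereocentres.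

Geometries from B3LYP-D3(BJ)/def2-SVP; on them electronic energies in the gas phase, barriers from the separated molecules. The barrier of this step: 16.5 kcal/mol at M06-2X/def2-TZVP; 15.4 kcal/mol at ωB97M-V/def2-TZVP; the move, -1.1 kcal/mol. Its class, 357 steps computed alike, has a median of -0.9 kcal/mol for that change, with eight of ten from -1.3 kcal/mol to 0.0 kcal/mol: this step lies inside that span. A next step of this class computed alike: its barrier at M06-2X/def2-TZVP plus the class's median, give or take 0.9 kcal/mol, is what to expect at ωB97M-V/def2-TZVP: it held in eight of ten or more of these steps. Held against this step: the sum, 15.6 kcal/mol, lies 0.2 kcal/mol from the barrier at ωB97M-V/def2-TZVP, 15.4 kcal/mol: inside the allowance.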